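Let us start with what the drawing gives us. Our reactant is `C[SiH:7](C)[C@@H:6]1[CH:2]=[CH:1][CH:9]=[C:5]1Br`. We have a five-membered ring with two double bonds and one saturated ring carbon. That saturated carbon is C6, and it carries a hydrogen and the dimethylsilyl group, whose silicon is Si7. C6 has two ring neighbours: C2 carries only a hydrogen, and C5 carries the bromine.

The silyl group can move to either neighbour, so we have a fork. On path 1 we write `C[SiH:7](C)[C@@H:6]1[CH:2]=[CH:1][CH:9]=[C:5]1Br>>C[SiH:7](C)[C@H:2]1[CH:6]=[C:5](Br)[CH:9]=[CH:1]1`. Here the new bond Si7-C2 forms and Si7-C6 breaks. In the ring, C6-C5 rises to a double bond, C1-C9 rises to a double bond, C2-C1 drops to a single bond, and C9-C5 drops to a single bond. This path ends in `C[SiH:7](C)[C@@H:2]1[CH:1]=[CH:9][C:5](Br)=[CH:6]1`, with bromine on C5 and silicon on C2.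

On path 2 we write `C[SiH:7](C)[C@@H:6]1[CH:2]=[CH:1][CH:9]=[C:5]1Br>>C[SiH:7](C)[C@:5]1(Br)[CH:6]=[CH:2][CH:1]=[CH:9]1`. Here the new bond Si7-C5 forms and Si7-C6 breaks. In the ring, C6-C2 rises to a double bond, C9-C1 rises to a double bond, C5-C9 drops to a single bond, and C1-C2 drops to a single bond. This path ends in `C[SiH:7](C)[C:5]1(Br)[CH:6]=[CH:2][CH:1]=[CH:9]1`, where C5 carries both silicon and bromine.

From the structures one would picture silicon bridging the old and new carbons over a delocalised ring, with the silyl fragment somewhat cationic. The forecaster reasoned that the receiving carbon would need room and would benefit from being electron rich. The forecaster thought that C2 would offer both with only a hydrogen on it. The forecaster argued that silicon over C5 would be forced against the bromine, and that the inductive pull of bromine would make C5 a poorer partner. It reasoned that the burden of a carbon carrying both bromine and silicon would already be felt at the transition state of path 2. The forecaster expected that path 1 would have the lower barrier, and it reasoned that the contact between the silyl group and the bromine would be the main source of a moderate gap.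

Unless something else is named, an energy here is an electronic energy at ωB97M-V/def2-TZVP on geometries from B3LYP-D3(BJ)/def2-SVP in the gas phase, and a barrier is counted from the reactant at its lowest located minimum. The blind forecast that path 1 would have the lower barrier holds: the barrier in electronic energy above the reactant at its lowest located minimum at ωB97M-V/def2-TZVP//B3LYP-D3(BJ)/def2-SVP in the gas phase on path 2, 16.1 kcal/mol, is higher than that on path 1, 13.6 kcal/mol. On the size of the gap, the blind forecast of 3.0 kcal/mol for the gap by which path 1 would lie below the other, both barriers taken in electronic energy above the reactant at its lowest located minimum at ωB97M-V/def2-TZVP//B3LYP-D3(BJ)/def2-SVP in the gas phase, came out 0.5 kcal/mol too large, which counts as a hit.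

Now we go to the saddle points themselves, path 1 to begin with. By bond order is meant the Wiberg bond order in the IAO basis, at B3LYP-D3(BJ)/def2-SVP. The optimised structure has 2.20 Å for Si7-C2 and 2.19 Å for Si7-C6 at the transition state of path 1. Si7-C2 has covered 49% of the way to its product bond order, and at the transition state of path 1, Si7-C6 and Si7-C2 are about equally far along.

On the other branch, the saddle point shows 2.23 Å for Si7-C5 and 2.20 Å for Si7-C6 at the transition state of path 2. Si7-C5 has covered 45% of the way to its product bond order, and at the transition state of path 2, Si7-C6 and Si7-C5 are about equally far along.

Setting the two branches side by side, path 1 is favoured over path 2, of the paths computed, and the barrier in electronic energy above the reactant at its lowest located minimum at ωB97M-V/def2-TZVP//B3LYP-D3(BJ)/def2-SVP in the gas phase of path 2 lies 2.5 kcal/mol above that of path 1.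

What do we see when we compare the two saddle points? The transition state is central in both paths. The two paths are about the same in the Si7-C6 distance and the share of its change in bond order that Si7-C6 has made, all at the transition state.

Next we look across to the two products, where the reaction energy in electronic energy between the separate, relaxed molecules of the two sides at ωB97M-V/def2-TZVP//B3LYP-D3(BJ)/def2-SVP in the gas phase on path 2, 2.1 kcal/mol, is higher than that on path 1, 0.2 kcal/mol.

We finish with the method used for the geometries, where the barrier in electronic energy above the reactant at its lowest located minimum at B3LYP-D3(BJ)/def2-SVP in the gas phase on path 2, 17.9 kcal/mol, is higher than that on path 1, 15.4 kcal/mol.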